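`Fc1ccc([C:1]#[N+:4][O-:9])cc1.C[C:3]#[C:5]C=O`

The bonds to be made are C1-C5 and O9-C3, and the reaction as drawn is `Fc1ccc([C:1]#[N+:4][O-:9])cc1.C[C:3]#[C:5]C=O>>C[c:3]1[o:9][n:4][c:1](-c2ccc(F)cc2)[c:5]1C=O`. As drawn, from left to right, this step is a 1,3-dipolar cycloaddition of a nitrile oxide to an alkyne. The nitrile oxide `[O-:9][N+:4]#[C:1]c1ccc(F)cc1` carries a para-fluorophenyl group on C1, and its chain runs from C1 through N4 to O9, with a triple bond between C1 and N4, a formal plus charge on N4 and a formal minus charge on O9. The alkyne `C[C:3]#[C:5]C=O` is a four-carbon aldehyde: C3 bears a methyl group, C5 bears the aldehyde group, and a triple bond joins C3 to C5. The new bond C1-C5 ties the carbon of the nitrile oxide to the alkyne carbon that bears the aldehyde group. The new bond O9-C3 ties the oxygen of the nitrile oxide to the alkyne carbon that bears the methyl group. The product `C[c:3]1[o:9][n:4][c:1](-c2ccc(F)cc2)[c:5]1C=O` is an isoxazole, a five-membered ring of O9, N4, C1, C5 and C3 with no formal charges, and C5 with its aldehyde group stands between the aryl-bearing C1 and the methyl-bearing C3. In the usual drawing of this ring, C1-N4 and C5-C3 are double bonds, where each was triple in its reactant. At the saddle point the reacting atoms form a ring of five atoms. The barriers told here are electronic energies, all at B3LYP-D3(BJ)/def2-SVP; the geometries are those optimised in the gas phase, and a solvent model enters by single-point energies on them; every barrier is taken from the separated molecules. For this step the calculation gives a barrier of 7.4 kcal/mol in the gas phase and of 11.0 kcal/mol in a conductor-like polarizable continuum model of acetonitrile, a shift of +3.6 kcal/mol with the change of medium. Taking the 285 counted steps of the class together, a median shift of +2.0 kcal/mol is found, and a span of +1.1 kcal/mol to +2.9 kcal/mol for eight of ten; this step, itself counted, lies above that span. For a further step that belongs to this class, its barrier in the gas phase plus 2.0 kcal/mol stands for the one in the conductor-like model of acetonitrile; the margin that goes with the estimate is 0.9 kcal/mol, the span's greatest distance from the median; what the margin covers is the shift's spread among the counted steps, not a model's error. Worked through for this step, 7.4 kcal/mol plus 2.0 kcal/mol equals 9.4 kcal/mol, while the conductor-like model of acetonitrile gives 11.0 kcal/mol, so that 1.6 kcal/mol lies between the two, outside the margin; without the 2.0 kcal/mol of the rule the gap is 3.6 kcal/mol.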